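As drawn: `CC(C)(C)c1cc(C(=O)N2Cc3ccccc3C2)c(OC[CH:1]=[CH2:6])[c:5]c1O>>CC(C)(C)c1cc(C(=O)N2Cc3ccccc3C2)c2[c:5](c1O)[CH2:6][CH:1]CO2`. C5 is a ring carbon that carries no hydrogen, and its two ring neighbours bear the hydroxyl group and the allyloxy oxygen. The tert-butyl group sits next to the hydroxyl-bearing carbon, and the amide carbonyl sits next to the oxygen-bearing carbon. On the chain, the oxygen holds a methylene, that methylene holds C1, and C1 is doubly bonded to the terminal carbon C6.

The drawing shows an attack of an aryl radical on an allyl group that closes a six-membered ring.

Note for later: C5 bonds to the terminal carbon of the allyl group. C6-C5 forms, C6-C1 becomes single, and C1 carries the open valence in the product. Both alkene carbons end up inside the new ring, with C6 as a ring methylene bonded to C5 and C1 between C6 and the methylene next to oxygen.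

How far apart are C6 and C5 in the transition state? How long is C6-C1 there? How high is the barrier, and where does the step end?

The optimised saddle point has a C6-C5 length of 2.32 Å at the transition state and a C6-C1 distance of 1.35 Å at the transition state. For scale, the calculation returns C6-C1 at 1.32 Å at the reactant end of the path, a C6-C1 distance of 1.48 Å at the product end and a C6-C5 distance of 1.51 Å at the end of the path.

Now the energies: barriers start from the path's first minimum, in gas-phase free energy (low modes treated after Grimme, 1 atm and 298 K). A neural network potential named OrbMol v2 provided structures and energies. The climb to the saddle point comes out as a 6.2 kcal/mol barrier. The step closes with a -38.1 kcal/mol reaction energy between the path's two minima. The path was traced from a single initial conformer. The potential was trained to match ωB97M-V in def2-TZVPD.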